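Student: How high is the barrier when the two methylamino groups of this triamine swap carbons in a single step, and where along the path does the transition state sit?

Here is the problem as it is set. The step is `C[NH:3][CH2:9][C@H:8](N)[NH:1]C>>C[NH:3][C@H:8](N)[CH2:9][NH:1]C`. Barriers are counted from the minimum at the reactant end of the path; unless something else is named they are given in electronic energy, in the gas phase, at B3LYP-D3(BJ)/def2-SVP. Wanted are the barrier and the position of the transition state.

Read the structures before anything else. C8 and C9 are neighbouring carbons. C8 carries the free amino group and the methylamino nitrogen N1, while C9 carries the methylamino nitrogen N3. In the product each nitrogen sits on the other carbon. C8-N3 forms and C9-N1 forms, whereas C8-N1 breaks and C9-N3 breaks, and the reacting atoms make a ring of four atoms at the saddle point.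

What would one say from the drawing alone? The forecaster reasoned that the two ends of the path are the same compound with its methylamino groups exchanged, so that the saddle point should be a symmetric midpoint. It pictured each nitrogen bridging both carbons, and it expected the C8-N1 and C9-N1 distances to be equal there. The forecaster thought that the lone pairs on nitrogen and the amino group on C8 would ease the exchange. The cost should then lie under that of cleanly breaking a carbon-nitrogen bond.

Now the computed geometry. The optimised saddle point has C8-N3 at 1.98 Å and C9-N1 at 2.11 Å and C8-N1 at 2.26 Å and C9-N3 at 1.80 Å at the transition state. On the forming contact of N1: the forecast of 2.05 Å for C9-N1 is 0.06 Å shorter than the calculated value and counts as a hit. The forecast of 2.05 Å for C8-N1 is 0.21 Å shorter than the calculated value.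

How evenly do the four bonds move? Here by bond order is meant the Wiberg bond order in the IAO basis, by charge the IAO charge. Within the ring, C8-N1 stands at 85% of its change in bond order at the transition state, while C9-N1 stands at 33% of its change in bond order. Over all four, on average the four forming and breaking bonds stand at 51% of their change in bond order, and the transition state is central.

That leaves the energy. The calculation gives a 98.6 kcal/mol barrier in electronic energy above the minimum at the reactant end of the path at B3LYP-D3(BJ)/def2-SVP in the gas phase. As for the height, the blind forecast of 48.0 kcal/mol for the barrier in electronic energy above the minimum at the reactant end of the path at B3LYP-D3(BJ)/def2-SVP in the gas phase lies 50.6 kcal/mol under the calculated value.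

The answer: a barrier of 98.6 kcal/mol in electronic energy above the minimum at the reactant end of the path at B3LYP-D3(BJ)/def2-SVP in the gas phase; a central transition state.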